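Which bonds have to be made and broken in `CC[C:5](=[O:8])[CH-:6][N+:4]#[C:1]c1c(F)c(F)c(F)c(F)c1F>>CC[c:5]1[o:8][c:1](-c2c(F)c(F)c(F)c(F)c2F)[n:4][cH:6]1`? One bond has to be made, C1-O8, and none has to be broken. O8 starts as the carbonyl oxygen on C5, and C1 starts as the carbon at the end of the triple bond to N4. The ethyl group stays on C5, the pentafluorophenyl group stays on C1, and no hydrogen moves.

What else has to change in the drawing? C5-O8 drops to a single bond. C6-C5 rises to a double bond. C1-N4 is drawn as a triple bond in the reactant and as a double bond of the ring in the product. The reactant carries a formal negative charge on C6 and a formal positive charge on N4, and the product carries neither. The product has a five-membered ring. It runs through O8, C1, N4, C6 and C5.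

As drawn, from left to right, this step is a ring closure of a C-acyl nitrile ylide to an oxazole.

Where do the structures of the path come from? The saddle point and the minima on both sides were optimised at B3LYP-D3(BJ)/def2-SVP, and every other level is a single point on those geometries.

What does each of the other levels do to the barrier of this step? The setting, unless another is named: electronic energy, B3LYP-D3(BJ)/def2-SVP, the gas phase, with a barrier measured from the reactant at its lowest located minimum.

Begin with a change of basis set: with B3LYP-D3(BJ)/def2-SVP as the reference, B3LYP/6-31G(d)//B3LYP-D3(BJ)/def2-SVP moves the barrier, counted from the reactant at its lowest located minimum, by no more than 0.1 kcal/mol, in electronic energy in the gas phase: the two values count as about the same (this shift includes the effect of dropping the dispersion correction).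

Next comes the dispersion term: at B3LYP-D3(BJ)/def2-SVP, in electronic energy, the D3(BJ) dispersion term moves the barrier, counted from the reactant at its lowest located minimum, by 0.4 kcal/mol: the two values count as about the same.

Then a different functional, on the basis set just met: with B3LYP-D3(BJ)/def2-SVP as the reference, M06-2X/6-31G(d)//B3LYP-D3(BJ)/def2-SVP gives a barrier, counted from the reactant at its lowest located minimum, that is 1.4 kcal/mol higher, in electronic energy in the gas phase.

Last, a third functional, back on the basis set of the geometry: with B3LYP-D3(BJ)/def2-SVP as the reference, ωB97X-D/def2-SVP//B3LYP-D3(BJ)/def2-SVP moves the barrier, counted from the reactant at its lowest located minimum, by no more than 0.2 kcal/mol, in electronic energy in the gas phase: the two values count as about the same.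

How high is the barrier itself at each level, taken in the same order? Level after level on the same structures (the saddle point and the minima on both sides, from B3LYP-D3(BJ)/def2-SVP), the barrier in electronic energy above the reactant at its lowest located minimum in the gas phase reads 2.7 kcal/mol at B3LYP-D3(BJ)/def2-SVP, 2.8 kcal/mol at B3LYP/6-31G(d), 3.1 kcal/mol at B3LYP/def2-SVP, 4.1 kcal/mol at M06-2X/6-31G(d) and 2.5 kcal/mol at ωB97X-D/def2-SVP.

What separates the two minima at these same levels? The calculation arrives at a reaction energy that comes to -38.4 kcal/mol in electronic energy between the reactant and the product, each at its lowest located minimum at B3LYP-D3(BJ)/def2-SVP in the gas phase.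

Beside it stands a reaction energy that comes to -39.8 kcal/mol in electronic energy between the reactant and the product, each at its lowest located minimum at B3LYP/6-31G(d)//B3LYP-D3(BJ)/def2-SVP in the gas phase.

Next comes a reaction energy that comes to -38.7 kcal/mol in electronic energy between the reactant and the product, each at its lowest located minimum at B3LYP/def2-SVP//B3LYP-D3(BJ)/def2-SVP in the gas phase.

Then there is a reaction energy that comes to -48.2 kcal/mol in electronic energy between the reactant and the product, each at its lowest located minimum at M06-2X/6-31G(d)//B3LYP-D3(BJ)/def2-SVP in the gas phase.

The last of the five is a reaction energy that comes to -45.7 kcal/mol in electronic energy between the reactant and the product, each at its lowest located minimum at ωB97X-D/def2-SVP//B3LYP-D3(BJ)/def2-SVP in the gas phase.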